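Start with what sits on the atoms that react. The alkene partner is the ring ketone `CO[C:2]1=[CH:9]CCC1=O`. Its ring has five members: two alkene carbons, the ketone carbon and two methylene groups. The double bond joins C2 to C9, and the two ends of that bond are unlike. C2 carries a methoxy group through its oxygen, and its other ring neighbour is the ketone carbon, so C2 has no hydrogen on it and the carbonyl group stands right next door. C9 carries one hydrogen, and its other ring neighbour is a plain methylene group. The second partner is `F[C:7]F`, difluorocarbene: one carbon, C7, with two fluorines on it, no hydrogen and no other group. The whole change as drawn is `F[C:7]F.CO[C:2]1=[CH:9]CCC1=O>>CO[C@@:2]12C(=O)CC[C@@H:9]1[C:7]2(F)F`. The step drawn here, read from left to right, is an addition of a singlet carbene to an alkene (cyclopropanation).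

Going through the drawing atom by atom, C7 ends up bonded to both alkene carbons. Two bonds form, C7-C2 and C7-C9, and no bond breaks. C2-C9 drops to a single bond and still joins the same two carbons. The two partners give a single product and no atom is lost. That product has a three-membered ring fused to the five-membered ring, and the two rings share the bond between the former alkene carbons.

Now take the reacting atoms one at a time in the product. C2 has four neighbours: C7, C9, the ketone carbon and the methoxy oxygen. C9 also has four: C7, C2, the methylene carbon and its hydrogen. C7 has C2, C9 and its two fluorines. The methoxy group, the ketone and the two methylene groups come through the drawing unchanged, and the hydrogen on C9 stays on C9. C2 and C9 each carry four different groups in the product, and the drawing gives each a set configuration. No drawn structure here carries a formal charge.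

Energies are electronic, at B3LYP-D3(BJ)/def2-SVP in the gas phase, counted from the complex of the two partners; how far a bond has come means the share made of its change in Wiberg bond order between the path's two ends. 2.8 kcal/mol is the barrier, -41.0 kcal/mol the reaction energy. The saddle point has C7-C2 at 2.61 Å (bond order 0.20) and C7-C9 at 2.05 Å (bond order 0.39). On the mean the two forming bonds have come 29% of their way at the saddle point; the 40 steps of its class computed alike show a median of 34%, eight of ten between 24% and 38%: this step lies inside that span. Halved at the median of their reaction energies, -47.4 kcal/mol, these steps show a median of 36% at the saddle points of the more downhill half and of 32% in the other half: 4 points apart, the more downhill half the further along, but step by step the tie runs the other way (a correlation of +0.31 between reaction energy and progress): in this class the two halves do not part clearly; this step is of the less downhill half. The 167 classes computed alike, cut in three by their median reaction energies: in the most downhill third (-107.9 kcal/mol to -35.0 kcal/mol) the classes' saddle points lie at a median of 26%, in the middle third at 39%, in the third at the uphill end (-7.8 kcal/mol to +38.4 kcal/mol) at 51%; this step's class, at -47.4 kcal/mol, is of the first third; for related steps textbooks know this direction, the more downhill the earlier the saddle point, as the Hammond postulate; inside this step's own class, as said, the halves do not show it. Eight of ten or more of the steps of this step's class keep within 10 points of its median; allow for as much on a next step of the class.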